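Start with what the drawing offers and nothing beyond it. The first molecule is `CC[C:3](C(=O)OC)=[N+:7]=[N-:8]`. Its carbon C3 carries an ethyl group and an ester group, and from C3 the chain runs on through N7 to the terminal N8, which bears no group at all. The second molecule is `C[C:1]#[CH:6]`. Its carbon C1 carries a methyl group, and its carbon C6 carries a hydrogen. Four atoms can therefore take part in new bonds: C3 and N8 at the two ends of the diazo chain, C1 and C6 at the two ends of the alkyne. What has to be known first is which end can meet which.

The drawing allows two answers. One is the substituted carbon at nitrogen path: `CC[C:3](C(=O)OC)=[N+:7]=[N-:8].C[C:1]#[CH:6]>>CC[C@:3]1(C(=O)OC)[N:7]=[N:8][C:1](C)=[CH:6]1`. On it C3-C6 forms and N8-C1 forms, and the methyl-bearing C1 ends up beside nitrogen. The other is the substituted carbon at carbon path: `CC[C:3](C(=O)OC)=[N+:7]=[N-:8].C[C:1]#[CH:6]>>CC[C@@:3]1(C(=O)OC)[N:7]=[N:8][CH:6]=[C:1]1C`. On it C3-C1 forms and N8-C6 forms, and the methyl-bearing C1 ends up beside C3. Either way a ring of five atoms closes, C3-N7 drops to a single bond, and the triple bond of the alkyne ends as a double bond. The two drawn products are isomers, and the drawing alone cannot separate the two paths.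

What could be foreseen from the structures? The forecaster reasoned that C3 would act as the nucleophilic end of the diazo compound. It argued that the methyl group on C1 would polarize the triple bond and make C6 the better partner for C3, but it probably mistook the polarity, since a methyl group usually makes the far carbon, here C6, the electron-rich end rather than the electrophilic one. The forecaster judged that C3 with its two groups would approach the methyl-bearing C1 less easily than slender N8 would. The forecaster expected that the substituted carbon at nitrogen path would have the lower barrier.

Unless the sentence names something else, read every energy as electronic energy at ωB97M-V/def2-TZVP on geometries from B3LYP-D3(BJ)/def2-SVP in the gas phase and every barrier as measured from the separated molecules. The blind forecast that the substituted carbon at nitrogen path would have the lower barrier does not hold: the barrier in electronic energy above the separated molecules at ωB97M-V/def2-TZVP//B3LYP-D3(BJ)/def2-SVP in the gas phase on the substituted carbon at carbon path, 19.0 kcal/mol, and that on the substituted carbon at nitrogen path, 18.1 kcal/mol, are about the same.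

A sceptic wants that gap stated on its own. The barrier in electronic energy above the separated molecules at ωB97M-V/def2-TZVP//B3LYP-D3(BJ)/def2-SVP in the gas phase of the substituted carbon at nitrogen path and that of the substituted carbon at carbon path lie 0.9 kcal/mol apart, which counts as about the same. Can the two paths be ranked on such a gap? The substituted carbon at nitrogen path and the substituted carbon at carbon path lie too close to name a winner.

That leaves the question of what the two saddle points look like. In both, the reacting atoms form a ring of five atoms, and the carbonyl group on C3 stands s-trans. Any talk of progress needs its yardstick fixed beforehand: the charges are IAO charges and the bond orders are of Wiberg's kind, in the IAO basis, at B3LYP-D3(BJ)/def2-SVP.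

How far along the path does each saddle point lie? The transition state is early in both paths. Is there a difference in how much bonding has happened, or in the charge at the diazo carbon? The two paths are about the same in the mean share of their change in bond order that the two forming bonds have made and the charge on C3, all at the transition state.

The next thing to ask is whether the two new bonds keep pace with each other on each path. The synchronicity at the transition state of the substituted carbon at carbon path, 0.99, is larger than that at the transition state of the substituted carbon at nitrogen path, 0.90. Taking the two bonds by name, at the transition state of the substituted carbon at carbon path, N8-C6 and C3-C1 are about equally far along.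

What about the atoms at the ends of those bonds, taken one at a time? The calculation has N8 with a charge of -0.06 e at the transition state of the substituted carbon at carbon path, C1 with a charge of -0.04 e and C6 with a charge of -0.24 e. The other path has N8 with a charge of -0.08 e at the transition state of the substituted carbon at nitrogen path, C6 with a charge of -0.25 e and C1 with a charge of -0.04 e.

Then the far end of each path has to be checked, where the two isomeric rings stand relaxed. The reaction energy in electronic energy between the separate, relaxed molecules of the two sides at ωB97M-V/def2-TZVP//B3LYP-D3(BJ)/def2-SVP in the gas phase on the substituted carbon at carbon path, -48.5 kcal/mol, and that on the substituted carbon at nitrogen path, -48.6 kcal/mol, are about the same.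

One check remains for a doubter: the same two barriers at the level that supplied the geometries. The barrier in electronic energy above the separated molecules at B3LYP-D3(BJ)/def2-SVP in the gas phase on the substituted carbon at carbon path, 14.8 kcal/mol, and that on the substituted carbon at nitrogen path, 14.5 kcal/mol, are about the same.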